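How far along its path does the saddle point of this step lie, and where does that place the step among its like?

At the reactant end of the path, before any bond has started to change, there are two intact molecules: the pyrone `Cc1cccc(=O)o1` and the alkyne `CC#COC`. The step as drawn is `C[c:1]1oc(=O)[cH:9][cH:3][cH:2]1.CO[C:8]#[C:6]C>>CO[C:8]1=[C:6](C)[C@@H:9]2C(=O)O[C@@:1]1(C)[CH:2]=[CH:3]2`. As drawn, from left to right, this step is a Diels-Alder reaction of a 2-pyrone with an alkyne.

The pyrone is a six-membered ring of five carbons and one oxygen, with a carbonyl group on a carbon beside that oxygen. Going round from the ring oxygen on its other side, the atoms are C1, C2, C3, C9 and the carbonyl carbon. As drawn, C2-C1 and C9-C3 are the double bonds of the ring, and C3-C2 is the single bond between them. C1 carries a methyl group and the ring oxygen. C2 and C3 each carry a hydrogen. C9 carries a hydrogen and stands next to the carbonyl carbon. In the alkyne, C6 and C8 are the two triply bonded carbons: C8 carries a methoxy group and C6 a methyl group.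

Two bonds form, C9-C6 and C1-C8. C9-C6 joins the ring carbon beside the carbonyl carbon to the alkyne carbon with the methyl group. C1-C8 joins the ring carbon with the methyl group and the ring oxygen to the alkyne carbon with the methoxy group. In the same step, C2-C1 drops to a single bond, C9-C3 drops to a single bond, C3-C2 rises to a double bond, and the triple bond C6-C8 becomes a double bond.

The product `CO[C:8]1=[C:6](C)[C@H:9]2[CH:3]=[CH:2][C@:1]1(C)OC2=O` is a bicycle with C1 and C9 as its bridgeheads. Three bridges link them: C2 and C3 with their double bond, C8 and C6 with theirs, and the ring oxygen with the carbonyl carbon, which keeps the ester unit in place. C1 now carries the methyl group, the ring oxygen, C2 and C8. C9 carries its hydrogen, the carbonyl carbon, C3 and C6. The methoxy group remains on C8 and the methyl group on C6, at the two ends of the new double bond.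

A bond's progress is the share made of its change in Wiberg bond order from end to end of the path; the energies, electronic, in the gas phase, at B3LYP-D3(BJ)/def2-SVP, count from the complex of the two partners. 26.5 kcal/mol up to the saddle point, -32.4 kcal/mol from end to end of the path. The saddle point in numbers: C9-C6 2.34 Å (bond order 0.27) and C1-C8 2.17 Å (bond order 0.34). The 375 steps of its class, computed alike, have a median of 33% for how far the two forming bonds have come at the saddle point, and eight of ten lie between 31% and 34%; here it is 32% on the mean: this step lies at the lower edge of that span, within a point of its end. Up to a reaction energy of -32.2 kcal/mol, their median, these steps make up the more downhill half, with saddle points at a median of 32%; the other half at 34%: in this class the bonds have come less far at the saddle points of the more downhill steps; this step is of the more downhill half. Beside two other classes computed alike, from the most downhill on, each with its median reaction energy and the median of how far the bonds have come at its saddle points: 171 steps of the kind a 1,3-dipolar cycloaddition of a nitrile ylide to an alkene: -61.9 kcal/mol, 23%; this step's own class, 375 steps: -32.2 kcal/mol, 33%; 220 steps of the kind an ester pyrolysis (syn elimination of an acid from a carboxylic or carbonic ester): +8.8 kcal/mol, 53%. A next step of this step's class has 2 points to allow for around the class's median: eight of ten or more of its steps keep within that; less far the more downhill that next step is. At the more reliable ωB97M-V/def2-TZVP the median reaction energy for the 1,3-dipolar cycloaddition of a nitrile ylide to an alkene would be about -70 kcal/mol in place of -61.9 kcal/mol.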